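`C[C@@H:6]1[O:5][C:7](=O)[CH2:9][CH:2]=[C:3]1c1ccc(Cl)cc1`

Look first at what sits on the six-membered ring as drawn. C6 carries a methyl group and is bonded to the ring oxygen O5. Its neighbour C3 carries a chlorophenyl group and is double-bonded to C2. C7 is the carbonyl carbon of the ester group, and C9 is a methylene that links C7 to C2. The step as drawn is `C[C@@H:6]1[O:5][C:7](=O)[CH2:9][CH:2]=[C:3]1c1ccc(Cl)cc1>>C/[CH:6]=[C:3](/c1ccc(Cl)cc1)[CH:2]=[CH2:9].O=[C:7]=[O:5]`. The step drawn here, read from left to right, is a retro-hetero-Diels-Alder loss of carbon dioxide from a 3,6-dihydro-2-pyranone to a diene. Two bonds break, C9-C7 and C6-O5. C7 leaves with O5 as carbon dioxide, where O5-C7 rises to a double bond. The four carbons C6, C3, C2 and C9 end up as the diene: C9-C2 and C3-C6 rise to double bonds, and C2-C3 drops to a single bond.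

The forecaster reasoned that six electrons would move around the ring in a cycle, and it expected a single concerted passage with no intermediate. The forecaster thought the methyl on C6 and the aryl group on C3 too weak to hold charge or spin apart. It expected C6-O5 to change before C9-C7. The forecaster reasoned that stretching C6-O5 would put partial positive charge on C6, and it expected that charge to be well stabilized. It argued that stretching C9-C7 first would leave charge on a bare methylene. The forecaster judged the energy of the step roughly balanced, and it expected the transition state near the middle of the path. The forecaster reasoned that this loss of carbon dioxide would need strong heating, and it guessed the barrier from that.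

Now the path itself. Barriers are counted from the minimum at the reactant end of the path; unless something else is named they are given in electronic energy, in the gas phase, at B3LYP-D3(BJ)/def2-SVP. The charges are IAO charges and the bond orders are of Wiberg's kind, in the IAO basis. The bonds to watch are C9-C7 and C6-O5: 2% into the stretch of the path in which the bonds change, the electronic energy at B3LYP-D3(BJ)/def2-SVP in the gas phase stands at 14.4 kcal/mol above the minimum at the reactant end of the path; C9-C7 is 1.53 Å long (bond order 0.94), C6-O5 is 1.60 Å long (0.83).

Where on this stretch does the transition state lie? The transition state lies at 55% of the stretch of the path in which the bonds change. The blind forecast that the transition state would be central holds: judged by how far the bond changes have come, the transition state is central.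

How high is the climb to it? The calculation arrives at a barrier in electronic energy above the minimum at the reactant end of the path at B3LYP-D3(BJ)/def2-SVP in the gas phase that comes to 44.8 kcal/mol. Beside it stands a barrier in electronic energy above the minimum at the reactant end of the path at ωB97M-V/def2-TZVP//B3LYP-D3(BJ)/def2-SVP in the gas phase that comes to 50.6 kcal/mol. On that height, the blind forecast of 36.0 kcal/mol for the barrier in electronic energy above the minimum at the reactant end of the path at B3LYP-D3(BJ)/def2-SVP in the gas phase came out 8.8 kcal/mol too low.

Do C6-O5 and C9-C7 change together or one after the other? The blind forecast that C6-O5 would change before C9-C7 along the path holds: along the path C9-C7 lags behind C6-O5. In numbers, C6-O5 reaches half of its change at 41% of the stretch of the path in which the bonds change, and C9-C7 reaches half of its change at 61% of that stretch.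

In how many stages does the path run? The blind forecast that the path would run in one stage holds: along the path the bonds change in one stage.

Now C9-C7 and C6-O5 again: 74% into the stretch of the path in which the bonds change, the electronic energy at B3LYP-D3(BJ)/def2-SVP in the gas phase stands at 38.2 kcal/mol above the minimum at the reactant end of the path; C9-C7 is 2.05 Å long (bond order 0.28), C6-O5 is 2.35 Å long (0.08). At 74% of that stretch the path is not yet at its end: the energy there lies 35.5 kcal/mol above the minimum at the product end of the path. The step as a whole has a reaction energy in electronic energy between the minima at the two ends of the path at B3LYP-D3(BJ)/def2-SVP in the gas phase that comes to 2.7 kcal/mol.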